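`Fc1ccccc1[C:5]([CH:8]=[CH2:2])=[N+:1]=[N-:9]`

The diazo carbon C5 carries two groups besides its nitrogen chain: a fluorophenyl ring, with the fluorine ortho to C5, and a vinyl group made of C8 and the terminal methylene C2. Along the chain, N1 bears the formal plus charge and the terminal N9 the formal minus charge. The step as drawn is `Fc1ccccc1[C:5]([CH:8]=[CH2:2])=[N+:1]=[N-:9]>>Fc1ccccc1[C:5]1=[CH:8][CH2:2][N:9]=[N:1]1`. The step drawn here, read from left to right, is a 1,5-electrocyclisation of a vinyldiazo compound to a 3H-pyrazole.

Which bonds must change? C2-N9 is the new bond, and it closes a five-membered ring of C5, C8, C2, N9 and N1. In the drawing, C8-C5 rises to a double bond, and C2-C8 and N1-C5 drop to single bonds.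

How high should the climb be, judged from the structures alone? The forecaster pictured a pericyclic closure of a conjugated chain. It reasoned that no charges would need to be created. The forecaster expected an easy closure because the diazo end would be nucleophilic and the alkene end would be polarised toward it, a premise that is probably mistaken, since the nucleophilic end of a diazo group is its carbon, not the terminal nitrogen that closes the ring.

What should the step release? The forecaster reasoned that a diazo group would lie high in energy. It argued that trading this group for a ring and a new carbon-nitrogen bond should pay off handsomely. It expected a clearly exothermic step.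

What does the calculation find for the climb? Energies are given in electronic energy at ωB97M-V/def2-TZVP//B3LYP-D3(BJ)/def2-SVP in the gas phase, unless something else is named, and a barrier is counted from the reactant at its lowest located minimum. The closure has a barrier of 24.2 kcal/mol in electronic energy above the reactant at its lowest located minimum at ωB97M-V/def2-TZVP//B3LYP-D3(BJ)/def2-SVP in the gas phase. The blind forecast of 19.0 kcal/mol for the barrier in electronic energy above the reactant at its lowest located minimum at ωB97M-V/def2-TZVP//B3LYP-D3(BJ)/def2-SVP in the gas phase lies 5.2 kcal/mol under the calculated value.

And the same geometries at other levels? The barrier in electronic energy above the reactant at its lowest located minimum in the gas phase, always with the saddle point and the minima on both sides as optimised at B3LYP-D3(BJ)/def2-SVP, comes to 22.6 kcal/mol at B3LYP-D3(BJ)/def2-SVP, 20.7 kcal/mol at B3LYP-D3(BJ)/6-31G(d), 22.7 kcal/mol at PBE0-D3(BJ)/def2-SVP and 24.2 kcal/mol at ωB97M-V/def2-TZVP. Set against B3LYP-D3(BJ)/def2-SVP, B3LYP-D3(BJ)/6-31G(d)//B3LYP-D3(BJ)/def2-SVP lowers the barrier, counted from the reactant at its lowest located minimum, by 1.8 kcal/mol, both in electronic energy in the gas phase. Set against B3LYP-D3(BJ)/def2-SVP, PBE0-D3(BJ)/def2-SVP//B3LYP-D3(BJ)/def2-SVP moves the barrier, counted from the reactant at its lowest located minimum, by 0.1 kcal/mol, which counts as about the same, both in electronic energy in the gas phase.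

Where does the step lead? The closure ends at a reaction energy of -17.6 kcal/mol in electronic energy between the minima at the two ends of the path at ωB97M-V/def2-TZVP//B3LYP-D3(BJ)/def2-SVP in the gas phase. The path also shows a reaction energy of -11.0 kcal/mol in electronic energy between the minima at the two ends of the path at B3LYP-D3(BJ)/def2-SVP in the gas phase. The step comes to a reaction energy of -16.8 kcal/mol in electronic energy between the separate, relaxed molecules of the two sides at ωB97M-V/def2-TZVP//B3LYP-D3(BJ)/def2-SVP in the gas phase. The blind forecast of -33.0 kcal/mol for the reaction energy in electronic energy between the separate, relaxed molecules of the two sides at ωB97M-V/def2-TZVP//B3LYP-D3(BJ)/def2-SVP in the gas phase lies 16.2 kcal/mol under the calculated value.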